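The forecaster thought of charge on seeing `C1N(c2c(c3n(cc(c(=O)c3cc2F)C(=O)O)C2CC2)OC)CC[C@@H]([N:8](CCC[CH2:6][Br:1])C)[C@@H]1C>>C1N(c2c(c3c(c(c(C(O)=O)cn3C3CC3)=O)cc2F)OC)CC[C@@H]([N+:8]2([CH2:6]CCC2)C)[C@@H]1C.[Br-:1]`. What happens here is a displacement of bromide by an amine of the same chain, which closes a ring. N8-C6 forms and C6-Br1 breaks. The product has a five-membered ring holding a positively charged nitrogen, and bromide is a separate ion.

The forecaster reasoned that a neutral molecule making separated charge in the gas phase should face a raised barrier. Several features were thought to offset that penalty. The forecaster judged N8 a good, polarisable nucleophile since it carries three alkyl groups. The large ring framework might also spread some of the induced polarisation. The four-carbon tether should hold N8 close to C6, and little entropy should be lost beyond freezing a few torsions. C6 would be an unhindered primary carbon. Bromide should be a good leaving group, and it should stay electrostatically attached to the forming cation. The forecaster expected a free energy barrier somewhat below those of small amines reacting intermolecularly in the gas phase, since no association entropy would have to be paid.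

Two lengths at the transition state came next in the forecast. The forecaster argued that C6-Br1 would have to stretch considerably in the gas phase before the ion pair found any stabilisation. It expected N8-C6 to remain clearly longer than a finished bond.

Now for the calculation. The source of both geometries and energies is OrbMol v2, a neural network potential. Numbers mean gas-phase free energy (298 K, 1 atm, Grimme's treatment of low modes), measured from the path's first minimum.

How high is the climb? The calculation finds a barrier of 26.7 kcal/mol, and the blind guess of 21.0 kcal/mol for the barrier came out 5.7 kcal/mol too low. The balance of the step is a reaction energy that comes to 1.2 kcal/mol from the first minimum to the last, where the products lie together as an ion pair. The path began from one starting conformer.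

Now the geometry. For comparison, the optimised structures have C6-Br1 measuring 1.95 Å at the path's start and N8-C6 measuring 1.51 Å at the product end. GFN2-xTB provided the bond orders, of Wiberg's kind. The saddle point carries an N8-C6 bond order of 0.36 in the transition state and a C6-Br1 bond order of 0.52.

The new bond comes next: the saddle-point geometry has N8-C6 of length 1.99 Å at the saddle point, and the forecast of 2.05 Å for N8-C6 turned out 0.06 Å too long. For the departing bromide, the same picture has C6-Br1 at 2.53 Å in the transition structure, and the guess of 2.60 Å for C6-Br1 turned out 0.07 Å too long. The potential stands in for ωB97M-V with def2-TZVPD. The reaction energy is uphill only because nothing solvates the ions in the gas phase: in a polar solvent such a ring closure runs downhill, to the ammonium salt.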